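`CC(C)(C)O[C:8]1=[CH:5][CH:1]=[CH:7][CH2:9][S:3]1>>CC(C)(C)O[C:8](/[CH:5]=[CH:1]\[CH:7]=[CH2:9])=[S:3]`

`COC(=O)[C:8]1=[CH:5][CH:1]=[CH:7][CH2:9][S:3]1>>COC(=O)[C:8](/[CH:5]=[CH:1]\[CH:7]=[CH2:9])=[S:3]`

Each of the two reactions drawn here, read from left to right, is a six-electron ring opening of a 2H-thiopyran, in which the bond from sulfur to the saturated ring carbon breaks, to an open-chain thiocarbonyl compound with a cis middle double bond.

The single change: the group on C8 is tert-butoxy in the tert-butoxy member, joined through its oxygen, and methoxycarbonyl in the methoxycarbonyl member, joined through its carbonyl carbon. The rest of the two drawings is identical. Each reactant is a six-membered ring of S3, C8, C5, C1, C7 and C9, where C9 is the saturated methylene carbon between S3 and C7. The ring's two double bonds lie between C8 and C5 and between C1 and C7.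

Both members change in the same way as drawn. S3-C9 breaks, and no bond forms. S3-C8 rises to a double bond, C9-C7 rises to a double bond, and C1-C5 rises to a double bond. C7-C1 drops to a single bond, and C5-C8 drops to a single bond.

Position of the group: C8 keeps all of its neighbours, but it is bonded directly to S3, the atom that loses C9, and both of its ring bonds change order. Each product is an open chain running S3, C8, C5, C1, C7, C9, with the thiocarbonyl at one end and a methylene end at the other. The varied group stays on the thiocarbonyl carbon C8.

For either member a barrier is the height above the reactant at its lowest located minimum; the geometries come from B3LYP-D3(BJ)/def2-SVP for both kinds of energy, the harmonic frequencies from the same level; no lower barrier is named where the two lie within 1.0 kcal/mol; the level and the medium stay the same throughout: B3LYP-D3(BJ)/def2-SVP, in the gas phase; for the free energies every molecule counts as an ideal gas at 1 atm and 298.15 K.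

The tert-butoxy member's barrier stands at 19.7 kcal/mol and the methoxycarbonyl member's at 28.5 kcal/mol in electronic energy: the tert-butoxy member has the lower barrier, by 8.8 kcal/mol.

In free energy one finds a barrier of 18.6 kcal/mol for the tert-butoxy member and of 26.8 kcal/mol for the methoxycarbonyl member; the tert-butoxy member's is the lower by 8.2 kcal/mol.

Going from electronic energy to free energy, the barrier of the tert-butoxy member moves by -1.1 kcal/mol, that of the methoxycarbonyl member by -1.7 kcal/mol; the gap, the methoxycarbonyl member's barrier less the tert-butoxy member's, goes from +8.8 kcal/mol to +8.2 kcal/mol: a move of 0.6 kcal/mol.

Among 263 counted pairs that 242 reactions of the class form, the median size of a barrier's move is 1.6 kcal/mol, that of a gap's move 0.2 kcal/mol; 0.7 kcal/mol or less is the move of eight gaps in ten; where the gap is called in electronic energy, in 160 pairs, the order holds in free energy in 150, turns in none and is too close to call in 10; this pair is among those counted.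

As for a further pair of this class, the gap in electronic energy carries over to free energy as it is, within 0.7 kcal/mol in eight cases of ten; the barriers themselves move at least twice as far: 1.6 kcal/mol in the median against 0.2 kcal/mol; what is counted is what the change of the kind of energy does to a pair's gap, not the error of the harmonic treatment.

This pair's gap moves by 0.6 kcal/mol, within the allowance of 0.7 kcal/mol; and the order stands: the lower barrier is the tert-butoxy member's in electronic energy and in free energy.

How often such an estimate holds was counted on some computed cases of the class; for further cases it may hold less often.

Outside that comparison, on the same geometries, the more reliable ωB97M-V/def2-TZVP gives electronic barriers of 27.4 kcal/mol for the tert-butoxy member and 35.8 kcal/mol for the methoxycarbonyl member.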